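What can be known before any calculation? Start with the drawing. The reactant is `CC(C)(C)O[C@:9]1(C)[CH:5]=[CH:4][C:2]1=O`. Its ring has four atoms, C2, C4, C5 and C9. C2 carries the carbonyl oxygen, while C4 and C5 each carry one hydrogen and share the ring's double bond. C9 is the atom to watch: it bears a methyl group and a tert-butoxy group, and it is bonded to C2 and C5.

Which bonds have to change? The E-alkene path is drawn as `CC(C)(C)O[C@:9]1(C)[CH:5]=[CH:4][C:2]1=O>>CC(C)(C)O/[C:9](C)=[CH:5]/[CH:4]=[C:2]=O`, and the Z-alkene path as `CC(C)(C)O[C@:9]1(C)[CH:5]=[CH:4][C:2]1=O>>CC(C)(C)O/[C:9](C)=[CH:5]\[CH:4]=[C:2]=O`. Where bond character is at issue, the bond orders are of Wiberg's kind, in the IAO basis, at B3LYP-D3(BJ)/def2-SVP. C2-C9 breaks. C5-C9 rises to a double bond, C2-C4 rises to a double bond, and C4-C5 drops to a single bond. The same bonds change on both paths. What separates the paths is the product: `C/[C:9](=[CH:5]\[CH:4]=[C:2]=O)OC(C)(C)C` on the E-alkene path and `C/[C:9](=[CH:5]/[CH:4]=[C:2]=O)OC(C)(C)C` on the Z-alkene path. Across C5-C9, the tert-butoxy oxygen stands trans to C4 in the first and cis to C4 in the second.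

What might one anticipate from that alone? From the structures one would expect the two paths to differ only in the sense of rotation at C9. The forecaster pictured the tert-butoxy group turning outward on the E-alkene path and inward on the Z-alkene path. The forecaster reasoned that a lone pair on the oxygen should mix with the breaking C2-C9 bond when outward, and that it should meet repulsive overlap at C2 when inward. The forecaster argued that a large tert-butoxy group should pay a penalty inward, while a methyl group should pay little. The forecaster expected that the E-alkene path would have the lower barrier. The forecaster reasoned that both effects would work in one direction on the gap.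

For the energies, the level is ωB97M-V/def2-TZVP//B3LYP-D3(BJ)/def2-SVP in the gas phase and the energies are given in electronic energy, unless something else is named; a barrier is counted from the reactant at its lowest located minimum. On the order of the two barriers, the blind forecast that the E-alkene path would have the lower barrier holds: the barrier in electronic energy above the reactant at its lowest located minimum at ωB97M-V/def2-TZVP//B3LYP-D3(BJ)/def2-SVP in the gas phase on the E-alkene path, 25.8 kcal/mol, is lower than that on the Z-alkene path, 35.4 kcal/mol. The blind forecast of 6.0 kcal/mol for the gap by which the E-alkene path would lie below the other, both barriers taken in electronic energy above the reactant at its lowest located minimum at ωB97M-V/def2-TZVP//B3LYP-D3(BJ)/def2-SVP in the gas phase, came out 3.6 kcal/mol too small.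

What is the gap, read straight from the two barriers? The barrier in electronic energy above the reactant at its lowest located minimum at ωB97M-V/def2-TZVP//B3LYP-D3(BJ)/def2-SVP in the gas phase of the Z-alkene path lies 9.6 kcal/mol above that of the E-alkene path. For the pair, the E-alkene path is favoured over the Z-alkene path, of the paths computed.

What do the two saddle points look like at the bond that breaks? C2-C9 at the E-alkene transition state, 2.11 Å, and that bond at the Z-alkene transition state, 2.08 Å, are about the same. Where along its path does each one stand? The transition state is central in both paths.

And what of the two products? The reaction energy in electronic energy between the separate, relaxed molecules of the two sides at ωB97M-V/def2-TZVP//B3LYP-D3(BJ)/def2-SVP in the gas phase on the E-alkene path, -4.1 kcal/mol, is higher than that on the Z-alkene path, -8.3 kcal/mol.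

One question remains for a sceptic: what do the barriers come to with the method that gave the geometries? The barrier in electronic energy above the reactant at its lowest located minimum at B3LYP-D3(BJ)/def2-SVP in the gas phase on the Z-alkene path, 32.5 kcal/mol, is higher than that on the E-alkene path, 22.0 kcal/mol.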